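The reaction as drawn is `[CH:3]#[N+:9][NH-:8].O=[N+]([O-])c1ccc([C:5]#[CH:2])cc1>>O=[N+]([O-])c1ccc(-[c:5]2[nH:8][n:9][cH:3][cH:2]2)cc1`. On the alkyne, C5 bears the phenyl ring with its para nitro group, and C2 bears a hydrogen. On the other partner, C3 and N8 each carry a hydrogen, N9 stands between them with a positive charge, and N8 has the negative charge. The new bonds are C3-C2 and N8-C5, so a ring closes through C5, N8, N9, C3 and C2.

As drawn, from left to right, this step is a 1,3-dipolar cycloaddition of a nitrile imine to an alkyne.

What should these structures lead to? The forecaster pictured the nitrile imine as a bent, highly reactive dipole. It reasoned that the nitro group would pull electron density out of the triple bond. That should shrink the frontier gap between the filled orbital of the dipole and the empty orbital of the alkyne. For the whole step, the forecaster reasoned that two pi bonds would be traded for two sigma bonds, and that a pyrazole ring would be created. Some cost should come from twisting between the two rings.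

How high is the saddle point? Barriers are counted from the separated molecules; unless something else is named they are given in electronic energy, in the gas phase, at ωB97M-V/def2-TZVP//B3LYP-D3(BJ)/def2-SVP. The calculation finds a barrier in electronic energy above the separated molecules at ωB97M-V/def2-TZVP//B3LYP-D3(BJ)/def2-SVP in the gas phase that comes to 7.7 kcal/mol. The blind forecast of 10.0 kcal/mol for the barrier in electronic energy above the separated molecules at ωB97M-V/def2-TZVP//B3LYP-D3(BJ)/def2-SVP in the gas phase was 2.3 kcal/mol too high.

Does that figure stay put from one kind of energy to the next? With zero-point energy included, the calculation has a barrier in electronic energy with zero-point energy above the separated molecules at ωB97M-V/def2-TZVP//B3LYP-D3(BJ)/def2-SVP in the gas phase that comes to 8.6 kcal/mol. Enthalpy comes with a barrier in enthalpy above the separated molecules at ωB97M-V/def2-TZVP//B3LYP-D3(BJ)/def2-SVP in the gas phase that comes to 8.2 kcal/mol. Free energy follows, and the harmonic treatment yields a barrier in free energy (harmonic, 1 atm) above the separated molecules at ωB97M-V/def2-TZVP//B3LYP-D3(BJ)/def2-SVP in the gas phase that comes to 18.9 kcal/mol. Treating the low modes after Grimme brings a barrier in free energy (low modes after Grimme, 1 atm) above the separated molecules at ωB97M-V/def2-TZVP//B3LYP-D3(BJ)/def2-SVP in the gas phase that comes to 19.8 kcal/mol.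

Which reference concentration applies? For dissolved molecules, the standard state of a free energy is every species at unit molar concentration. On that scale the harmonic treatment yields a barrier in free energy (harmonic, 1 M) above the separated molecules at ωB97M-V/def2-TZVP//B3LYP-D3(BJ)/def2-SVP in the gas phase that comes to 17.0 kcal/mol. With the low modes after Grimme, the calculation arrives at a barrier in free energy (low modes after Grimme, 1 M) above the separated molecules at ωB97M-V/def2-TZVP//B3LYP-D3(BJ)/def2-SVP in the gas phase that comes to 17.9 kcal/mol.

Where does the step lead? The path ends with a reaction energy of -107.8 kcal/mol in electronic energy between the minima at the two ends of the path at ωB97M-V/def2-TZVP//B3LYP-D3(BJ)/def2-SVP in the gas phase. The calculation adds a reaction energy of -105.2 kcal/mol in electronic energy between the minima at the two ends of the path at B3LYP-D3(BJ)/def2-SVP in the gas phase. Last stands a reaction energy of -111.5 kcal/mol in electronic energy between the separate, relaxed molecules of the two sides at ωB97M-V/def2-TZVP//B3LYP-D3(BJ)/def2-SVP in the gas phase. The blind forecast of -72.0 kcal/mol for the reaction energy in electronic energy between the separate, relaxed molecules of the two sides at ωB97M-V/def2-TZVP//B3LYP-D3(BJ)/def2-SVP in the gas phase was 39.5 kcal/mol too high.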